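`COC(OC)/[C:1](C)=[S+:8]/[O-:6].C[C:9]#[C:2]Br`

I start with the ring of five atoms in which the bonds change: C1, S8 and O6 of the sulfine `COC(OC)/[C:1](C)=[S+:8]/[O-:6]`, and C2 and C9 of the alkyne `C[C:9]#[C:2]Br`. Let me read the atoms one by one. C1 carries a methyl group and a dimethoxymethyl group, and it is double-bonded to S8. S8 bears a formal positive charge and O6 a formal negative charge. C9 carries a methyl group. C2 carries the bromine. C2-C9 is drawn as a triple bond. The two ends of the alkyne are different, and that is the whole problem.

C1 and O6 are the two atoms of the sulfine that must take up the alkyne carbons. S8 stays between them. Two pairings exist, and I write out both. One pairing joins C1 to C2 and O6 to C9: `COC(OC)/[C:1](C)=[S+:8]/[O-:6].C[C:9]#[C:2]Br>>COC(OC)[C@:1]1(C)[S:8][O:6][C:9](C)=[C:2]1Br`. The bromo-bearing carbon at carbon path: this sulfine has two forms, and this step starts from the one with the larger group on carbon across from the oxygen; its barrier and reaction energy count from that form alone. In this product the bromine stands on C2, bonded to C1, and the methyl group stands on C9, bonded to O6. The other pairing joins C1 to C9 and O6 to C2: `COC(OC)/[C:1](C)=[S+:8]/[O-:6].C[C:9]#[C:2]Br>>COC(OC)[C@:1]1(C)[S:8][O:6][C:2](Br)=[C:9]1C`. The bromo-bearing carbon at oxygen path: this sulfine has two forms, and this step starts from the one with the larger group on carbon across from the oxygen; its barrier and reaction energy count from that form alone. In this product the bromine stands on C2, bonded to O6, and the methyl group stands on C9, bonded to C1.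

Both products have a five-membered ring made of C1, S8, O6 and the two former alkyne carbons. In both drawings C1-S8 drops to a single bond. The bond between the two alkyne carbons is drawn triple on the left and double on the right, on both paths. The atoms are the same. Only the partners differ.

I fix my measure now. Bond orders are Wiberg bond orders in the IAO basis, at B3LYP-D3(BJ)/def2-SVP. Then I set down what is open. How far have the new bonds come at each transition state? How high is each barrier? What separates the two transition states? I take these one at a time.

At each transition state the reacting atoms form that ring of five atoms. I begin with the pairing of C1 with C2 and O6 with C9. C1-C2 stands at 31% of its change in bond order at the transition state of the bromo-bearing carbon at carbon path, and O6-C9 stands at 25% of its change in bond order. Now the other pairing, of C1 with C9 and O6 with C2. C1-C9 stands at 32% of its change in bond order at the transition state of the bromo-bearing carbon at oxygen path, and O6-C2 stands at 27% of its change in bond order. Where does that put the saddle points? The transition state is early in both paths.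

Next come the heights. Unless something else is named, an energy here is an electronic energy at ωB97M-V/def2-TZVP on geometries from B3LYP-D3(BJ)/def2-SVP in the gas phase and a barrier is counted from the separated molecules. From the bromo-bearing carbon at oxygen path to the bromo-bearing carbon at carbon path the barrier in electronic energy above the separated molecules at ωB97M-V/def2-TZVP//B3LYP-D3(BJ)/def2-SVP in the gas phase goes down by 3.8 kcal/mol, from 26.5 kcal/mol to 22.7 kcal/mol. I can state the verdict now. The bromo-bearing carbon at carbon path is favoured over the bromo-bearing carbon at oxygen path, of the paths computed.

What separates the two transition states in their bonds? The two paths are about the same in the mean share of their change in bond order that the two forming bonds have made and the synchronicity, all at the transition state. I turn to the two ring products, `COC(OC)[C@]1(C)SOC(C)=C1Br` and `COC(OC)[C@]1(C)SOC(Br)=C1C`. The reaction energy in electronic energy between the separate, relaxed molecules of the two sides at ωB97M-V/def2-TZVP//B3LYP-D3(BJ)/def2-SVP in the gas phase on the bromo-bearing carbon at carbon path, -56.6 kcal/mol, is lower than that on the bromo-bearing carbon at oxygen path, -53.2 kcal/mol. I have one check left: how far does the gap hang on the method? The barrier in electronic energy above the separated molecules at B3LYP-D3(BJ)/def2-SVP in the gas phase on the bromo-bearing carbon at oxygen path, 16.3 kcal/mol, is higher than that on the bromo-bearing carbon at carbon path, 12.3 kcal/mol.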